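Which groups sit on the reacting atoms as drawn? The step is drawn as `[BH3-:9][NH3+:1].C[C:7](C(F)F)=[O:4]>>[BH2:9][NH2:1].C[C@@H:7](C(F)F)[OH:4]`. On the left stands `[BH3-:9][NH3+:1]`, in which a single bond joins B9 and N1. B9 carries three hydrogens and a formal negative charge, and N1 carries three hydrogens and a formal positive charge. Beside it stands `C[C:7](=[O:4])C(F)F`, whose carbonyl carbon C7 is double-bonded to O4 and bears two carbon groups: a methyl group and a difluoromethyl group, the second with two fluorines on the carbon next to C7. As drawn, from left to right, this step is a transfer of two hydrogens from an amine borane to a carbonyl group.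

Which hydrogens change places, and where do they end? One hydrogen leaves each end of the boron-nitrogen unit. H9 stands on B9: the B9-H9 bond breaks and the H9-C7 bond forms, so the hydrogen from boron ends on the carbonyl carbon. H1 stands on N1: the H1-N1 bond breaks and the H1-O4 bond forms, so the hydrogen from nitrogen ends on the carbonyl oxygen. Two bonds form and two break.

What becomes of the carbonyl group? In the same step, C7-O4 drops to a single bond.

What is new in the products? The alcohol `C[C@H:7]([OH:4])C(F)F` has a hydroxyl group on C7, and C7 is now a stereocentre, drawn with one configuration and bearing four different groups: methyl, difluoromethyl, the former H9 and O4. In the other product, `[BH2:9][NH2:1]`, B9 and N1 each bear two hydrogens and no formal charge.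

Geometries from B3LYP-D3(BJ)/def2-SVP; on them electronic energies in the gas phase, barriers from the complex of the two partners. The barriers here count from the complex to which the two molecules first bind: at B3LYP-D3(BJ)/def2-SVP it lies 11.2 kcal/mol below them, and from them the barrier would read -4.3 kcal/mol, a negative number. Keep basis-set superposition in mind: with a double-zeta basis, partners that sit close use each other's basis functions, so the complex and the saddle point both come out a few kcal/mol too low relative to the separated molecules.

This step's barrier reads 6.9 kcal/mol at B3LYP-D3(BJ)/def2-SVP and 8.0 kcal/mol at B3LYP-D3(BJ)/def2-TZVP, a move by +1.1 kcal/mol. Of its class 155 steps are computed alike: for them that move has a median of +1.4 kcal/mol, and eight of ten lie between +0.7 kcal/mol and +1.9 kcal/mol: this step lies inside that span. A next step of this class computed alike: its barrier at B3LYP-D3(BJ)/def2-SVP plus the class's median, give or take 0.7 kcal/mol, is what to expect at B3LYP-D3(BJ)/def2-TZVP: it held in eight of ten or more of these steps. For this step too the sum came within the allowance: 8.3 kcal/mol, 0.3 kcal/mol from its barrier at B3LYP-D3(BJ)/def2-TZVP; taken as it is, the barrier at B3LYP-D3(BJ)/def2-SVP misses that at B3LYP-D3(BJ)/def2-TZVP by 1.1 kcal/mol; this step is one of the 155 steps counted.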